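What can be read off the drawing before any number is asked for? The reactant `C#CC[CH2:8][C:1]#[N:4]` carries a cyano group, C1 triply bonded to N4, on the methylene carbon C8. On its other side C8 is joined to a second methylene group, and that one bears a terminal alkyne. The product `C#CC[CH2:8][N+:4]#[C-:1]` keeps the chain and the alkyne as they were, but now C8 is attached to N4, which is drawn with a positive formal charge, and C1 sits at the end with a negative one. Two bonds are involved. C8-C1 breaks. C8-N4 forms. The reacting atoms C8, C1 and N4 make a ring of three atoms at the transition state.

What would one expect from this alone? The forecaster reasoned that the alkyne would be too remote to take part and should act as an inert substituent. It reasoned that the barrier should then be that of a plain alkyl shift from carbon to nitrogen. The forecaster pictured C8 bridging the two ends of the cyano group in one shift, so it expected a single transition state with no intermediate. The forecaster thought the old bond would have to loosen before the alkyl group could swing toward nitrogen, so that the breaking bond would change ahead of the forming one. The forecaster judged that the product should lie above the reactant, and it guessed a central transition state.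

A sceptic needs conventions before accepting any figure. On the energies: barriers are counted from the minimum at the reactant end of the path; unless something else is named they are given in electronic energy, in the gas phase, at B3LYP-D3(BJ)/def2-SVP. On the bonding measures: the charges are IAO charges and the bond orders are of Wiberg's kind, in the IAO basis.

Where do the atoms stand at the start of the stretch, and what does the energy amount to there? According to the calculation, 2% into the stretch of the path in which the bonds change, the electronic energy at B3LYP-D3(BJ)/def2-SVP in the gas phase stands at 38.8 kcal/mol above the minimum at the reactant end of the path; C8-N4 is 2.24 Å long (bond order 0.06), C8-C1 is 1.54 Å long (0.97).

How high is the top? The calculation gives a barrier of 63.7 kcal/mol in electronic energy above the minimum at the reactant end of the path at B3LYP-D3(BJ)/def2-SVP in the gas phase. With the second functional on the same geometry it gives a barrier of 58.4 kcal/mol in electronic energy above the minimum at the reactant end of the path at ωB97M-V/def2-TZVP//B3LYP-D3(BJ)/def2-SVP in the gas phase. On the height, the blind forecast of 42.0 kcal/mol for the barrier in electronic energy above the minimum at the reactant end of the path at B3LYP-D3(BJ)/def2-SVP in the gas phase came out 21.7 kcal/mol too low.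

Where along the stretch does that top lie? In the calculation, the transition state comes at 43% of the stretch of the path in which the bonds change. On its position, the blind forecast that the transition state would be central holds: judged by how far the bond changes have come, the transition state is central.

The next thing to look at is the far side of the summit, where C8 is to be found between its two partners. There, by the calculation, 74% into the stretch of the path in which the bonds change, the electronic energy at B3LYP-D3(BJ)/def2-SVP in the gas phase stands at 52.7 kcal/mol above the minimum at the reactant end of the path; C8-N4 is 1.59 Å long (bond order 0.79), C8-C1 is 2.06 Å long (0.19).

Does anything interrupt the path between the two ends? On its shape, the blind forecast that the path would run in one stage holds: the path has a single stage.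

The remaining question is the sequence of the two bond changes, and for that the midpoint of each has to be known. The calculation finds that C8-C1 is half changed at 43% of the stretch of the path in which the bonds change, and that C8-N4 is half changed at 48% of that stretch. On the sequence, the blind forecast that C8-C1 would change before C8-N4 along the path stays open: the calculation does not settle it.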